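`C[CH2:8]/[CH:5]=[N:2]\[CH2:3]N`

The bonds to make and break, C8-H3, C8-C5 and C3-H3, all stand in this reaction as drawn: `C[CH2:8]/[CH:5]=[N:2]\[CH2:3]N>>N[CH:3]=[N+:2]=[CH-:5].C[CH3:8]`. A class means here the same pattern of bonds that form, break or change their order, between the same elements; its members are steps of two public data sets, computed anew.

Now look at what you start from. What is the reactant? `C[CH2:8]/[CH:5]=[N:2]\[CH2:3]N` is a single open-chain imine, with its double bond between C5 and N2. C5 carries one hydrogen and an ethyl group, attached through its methylene carbon, C8. N2 carries C3, and C3 is a second methylene carbon, one that bears an amino group. H3 is one of the two hydrogens on C3. As drawn, the double bond has C8 and C3 on the same side. You will find no ring in this molecule and no formal charge on any atom.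

What has to happen at each reacting atom? Start at C5, where the ethyl group has to go: C8-C5 breaks. Then turn to C3, which has to give up a hydrogen: C3-H3 breaks. Where does H3 end up? On C8: C8-H3 forms. That makes one bond formed and two broken in the same step, with one molecule becoming two. And C3-N2, drawn single in the reactant, rises to a double bond.

What do you have at the end? One product is ethane, `C[CH3:8]`, where C8 bears the former H3 beside its methyl group. The other is `[CH-:5]=[N+:2]=[CH:3]N`: N2 now has a double bond on each side and a formal positive charge, C5 has one hydrogen and a formal negative charge, and C3 has one hydrogen and the amino group.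

Barriers from the minimum at the reactant end of the path, in electronic energy, in the gas phase, on geometries optimised at B3LYP-D3(BJ)/def2-SVP. From B3LYP/def2-SVP to B3LYP-D3(BJ)/def2-SVP this step's barrier goes from 85.6 kcal/mol to 85.6 kcal/mol: by 0.0 kcal/mol. The class's own record, 79 steps computed alike: a median move of -0.2 kcal/mol, eight of ten from -0.6 kcal/mol to +0.7 kcal/mol: this step lies inside that span. A small median move, -0.2 kcal/mol: what counts on a next step of this class computed alike is the allowance, 0.9 kcal/mol around the barrier at B3LYP/def2-SVP with the median added: it held in eight of ten or more of these steps. For this step too the sum came within the allowance: 85.4 kcal/mol, 0.2 kcal/mol from its barrier at B3LYP-D3(BJ)/def2-SVP; with nothing added the two barriers lie 0.0 kcal/mol apart; this step is itself among the 79 steps counted. B3LYP-D3(BJ)/def2-SVP puts this step's barrier too low: on the same geometries ωB97M-V/def2-TZVP gives 93.7 kcal/mol.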